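The bonds that have to be made, and any that have to be broken, are read off the labelled atoms of the step as drawn: `C[C:8]#[N+:5][CH2-:2].C[C:6]#[C:4]c1cccnc1>>C[C:8]1=[N:5][CH2:2][C:4](c2cccnc2)=[C:6]1C`. The step drawn here, read from left to right, is a 1,3-dipolar cycloaddition of a nitrile ylide to an alkyne. In the ylide, C8 carries a methyl group and is triply bonded to N5, which bears a formal positive charge; N5 is also bonded to C2, a methylene end with a formal negative charge. In the alkyne, C6 carries a methyl group, and C4 carries a pyridine ring, attached through a ring carbon one atom removed from the ring nitrogen. Two bonds form: C2-C4 joins the methylene end to the pyridine-bearing alkyne carbon, and C8-C6 joins the two methyl-bearing carbons. The drawing marks no bond as broken. The product is a five-membered ring of C8, N5, C2, C4 and C6 with no formal charges. The triple bond C6-C4 is drawn there as a double bond, and the carbon-nitrogen triple bond of the ylide is likewise drawn as a double bond. One level serves throughout, B3LYP-D3(BJ)/def2-SVP, and the energies are electronic; each barrier stands above the separated molecules; a solvent model enters by single points alone, on the geometries optimised in the gas phase. The barrier of this step is 6.1 kcal/mol in the gas phase, 7.0 kcal/mol in a conductor-like polarizable continuum model of acetonitrile, and the shift is +0.9 kcal/mol. In the class as counted, 305 steps, the median shift of the barrier is +1.8 kcal/mol; eight of ten lie between +1.1 kcal/mol and +2.6 kcal/mol; this step, itself counted, lies below that span. Turning to a further step of this class, the barrier in the gas phase plus 1.8 kcal/mol serves as the estimate of the one in the conductor-like model of acetonitrile, plus or minus 0.8 kcal/mol, the farthest that the span runs from its median; no error of a continuum model is in that margin, only the spread of the shift. Carried out on this step, the rule gives 6.1 kcal/mol plus 1.8 kcal/mol, that is 7.9 kcal/mol, and the calculation in the conductor-like model of acetonitrile has 7.0 kcal/mol; the gap, 0.9 kcal/mol, lies outside the margin; with nothing added the gap would be the same, 0.9 kcal/mol.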